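`C[C:7](=[S:5])[O:3][c:2]1ccccc1Oc1ccccc1>>C[C:7]([S:5][c:2]1ccccc1Oc1ccccc1)=[O:3]`

`C[C:7](=[S:5])[O:3][c:2]1ccccc1-c1ccc(Cl)cc1>>C[C:7]([S:5][c:2]1ccccc1-c1ccc(Cl)cc1)=[O:3]`

Taken from left to right as drawn, each of the two reactions is a 1,3 shift of an aryl group from oxygen to sulfur in O-aryl thiono compounds.

Both reactions have one core in common: a carbon C7 that carries a methyl group, a double bond to S5 and a single bond to O3, with O3 bonded in turn to C2 of a benzene ring. The left-hand side of the phenoxy member is this thiono compound with a phenoxy group on the ring, and the left-hand side of the 4-chlorophenyl member is the thiono compound with a 4-chlorophenyl group on the ring. The right-hand side of each reaction is one molecule too, an isomer of its left-hand side, in which C7 is a carbonyl carbon bearing O3 and S5 links C7 to C2. The right-hand side has the new bond C2-S5, and C2-O3 is lost. O3-C7 rises to a double bond, and C7-S5 drops to a single bond. The one group that is changed is the ring substituent: a phenoxy group, attached through its oxygen atom, in the phenoxy member; a 4-chlorophenyl group, attached through a carbon-carbon bond and with chlorine at the ring position opposite that bond, in the 4-chlorophenyl member. On both sides of both reactions this group sits on the ring carbon next to C2, an atom whose bonds change, and it is bonded to none of the labelled atoms.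

Structures are not part of the comparison: reactants and products are those optimised at B3LYP-D3(BJ)/def2-SVP for both levels; the four reaction energies are electronic energies, computed for the gas phase; a difference of 1.0 kcal/mol or less is too close to call; above that, the lower reaction energy is the more negative or less positive one; a reaction energy is, for both members, the difference between the reactant and the product, each at its lowest located minimum, left-hand side subtracted from right-hand side. The phenoxy member's reaction energy at B3LYP-D3(BJ)/def2-SVP amounts to -11.9 kcal/mol, the 4-chlorophenyl member's to -10.0 kcal/mol: the phenoxy member is lower in reaction energy by 1.9 kcal/mol. The phenoxy member has a reaction energy of -14.4 kcal/mol at B3LYP-D3(BJ)/def2-TZVP, the 4-chlorophenyl member one of -12.4 kcal/mol; the phenoxy member's reaction energy is the lower of the two, by 2.0 kcal/mol. On paper, the 4-chlorophenyl member's reaction forwards and the phenoxy member's backwards add up to an exchange, whose energy is the 4-chlorophenyl member's reaction energy less the phenoxy member's. Between B3LYP-D3(BJ)/def2-SVP and B3LYP-D3(BJ)/def2-TZVP the shifts in reaction energy are -2.5 kcal/mol for the phenoxy member, -2.4 kcal/mol for the 4-chlorophenyl member: the difference goes from +1.9 kcal/mol to +2.0 kcal/mol, a change of 0.1 kcal/mol. From 145 reactions of this class 160 pairs were formed and counted: the median shift of a reaction energy is 2.4 kcal/mol in size, the median change of a difference 0.1 kcal/mol; eight in ten differences change by 0.4 kcal/mol or less; ranking is possible at B3LYP-D3(BJ)/def2-SVP for 60 pairs: at B3LYP-D3(BJ)/def2-TZVP the ranking comes out the same in 51, opposite in none, too close to call in 9; the pairs counted for the class include this pair. For a pair of the class that was not counted, take the difference as it stands at B3LYP-D3(BJ)/def2-SVP and use that value at B3LYP-D3(BJ)/def2-TZVP: eight pairs out of ten stay within 0.4 kcal/mol; the lower member stays the lower in 51 of 60 pairs that can be ranked; a difference changes by 0.1 kcal/mol in the median, a reaction energy on its own shifts by 2.4 kcal/mol: at least twice as much; the accuracy of either level is not what these counts test. The rule, applied to this pair, misses by 0.1 kcal/mol, within the 0.4 kcal/mol allowed; the phenoxy member stays the lower member, at B3LYP-D3(BJ)/def2-SVP and at B3LYP-D3(BJ)/def2-TZVP.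

How often such an estimate holds was counted on some computed cases of the class; for further cases it may hold less often.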